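The forecaster thought first of two aminooxy groups trading places across one carbon-carbon bond. That much can be read from the drawing. In `C[C@H:9]([O:5]N)[C@H:4](N)[O:8]N` the oxygen O5 sits on C9, the carbon that carries the methyl group, and O8 sits on C4, the carbon that carries the amino group. In `C[C@@H:9]([O:8]N)[C@@H:4](N)[O:5]N` the two oxygens have swapped carbons. C4-O8 breaks and C9-O5 breaks, while C4-O5 forms and C9-O8 forms. The atoms are connected in the same way on both sides of the arrow, and only the configuration at the two stereocentres differs.

The forecaster reasoned that a swap between two such alike ends should cost or release next to nothing. It reasoned that the transition state should therefore sit in the middle of the path. The forecaster pictured a ring of C4, C9, O5 and O8 with each oxygen partly bound to both carbons. It argued that two carbon-oxygen bonds would have to be weakened at once, and that the forming bonds would pay back only part of the cost. A high barrier was what it expected from this. The forecaster thought that the amino group on C4 and the methyl group on C9 could support some positive charge on the carbons. It thought that the lone pairs on the bridging oxygens could ease the passage somewhat, but that the barrier would stay high. The forecaster assumed that the amino group would help the bond at C4 to let go. The forecaster expected C4-O8 to be the more stretched of the two breaking bonds and C9-O5 the less stretched one.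

Now to the computed structures, starting with geometry. The reacting atoms do form a ring of four at the saddle point, which has a single imaginary frequency of 566i cm-1. The bond at the amino-bearing carbon starts as C4-O8 at 1.44 Å at the reactant end of the path. In the optimised saddle point the same bond appears as C4-O8 at 2.18 Å at the transition state. On this distance, the forecast of 2.05 Å for C4-O8 is 0.13 Å shorter than the calculated value and counts as a hit. The bond at the methyl-bearing carbon starts as C9-O5 at 1.42 Å at the reactant end of the path, and the saddle point has C9-O5 at 2.03 Å at the transition state. The forecast of 1.92 Å for C9-O5 is 0.11 Å shorter than the calculated value and counts as a hit. The two new contacts complete the ring, with C4-O5 at 2.19 Å and C9-O8 at 2.03 Å.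

How far along is the exchange at that point? A word on terms: by bond order is meant the Wiberg bond order in the IAO basis, by charge the IAO charge, at B3LYP-D3(BJ)/def2-SVP. For the breaking pair, C4-O8 has covered 82% of the way to its product bond order at the transition state, and C9-O5 has covered 67% of the way to its product bond order. For the forming pair, C4-O5 has covered 18% of the way to its product bond order, and C9-O8 has covered 33% of the way to its product bond order. Over the whole ring, the four forming and breaking bonds have made 50% of their change in bond order on average. As to where the saddle point lies, the blind forecast that the transition state would be central holds: the transition state is central.

The oxygens can be followed by their charges as well. O8 goes from a charge of -0.36 e on O8 at the reactant end of the path to a charge of -0.50 e on O8 at the transition state. O5 goes from a charge of -0.34 e on O5 at the reactant end of the path to a charge of -0.50 e on O5 at the transition state.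

What remains is the price of the swap. For the energies, the level is ωB97M-V/def2-TZVP//B3LYP-D3(BJ)/def2-SVP in the gas phase and the energies are given in electronic energy, unless something else is named; a barrier is counted from the minimum at the reactant end of the path. Between the two ends the calculation finds a reaction energy of 0.0 kcal/mol in electronic energy between the minima at the two ends of the path at ωB97M-V/def2-TZVP//B3LYP-D3(BJ)/def2-SVP in the gas phase. The climb to the four-membered saddle point was evaluated with three functionals. The one used for the geometry yields a 62.5 kcal/mol barrier in electronic energy above the minimum at the reactant end of the path at B3LYP-D3(BJ)/def2-SVP in the gas phase. A second functional returns a 75.0 kcal/mol barrier in electronic energy above the minimum at the reactant end of the path at M06-2X/def2-TZVP//B3LYP-D3(BJ)/def2-SVP in the gas phase. The third comes out at a 70.5 kcal/mol barrier in electronic energy above the minimum at the reactant end of the path at ωB97M-V/def2-TZVP//B3LYP-D3(BJ)/def2-SVP in the gas phase. Against that value, the blind forecast of 52.0 kcal/mol for the barrier in electronic energy above the minimum at the reactant end of the path at ωB97M-V/def2-TZVP//B3LYP-D3(BJ)/def2-SVP in the gas phase lies 18.5 kcal/mol under the calculated value.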